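The bonds to be made and broken stand in `COc1ccc([C:3]2=[CH:7][CH2:9][C:6](=O)[O:5][CH2:4]2)cc1>>COc1ccc([C:3]([CH:7]=[CH2:9])=[CH2:4])cc1.O=[C:6]=[O:5]`: C9-C6 and C4-O5 break, C9-C7, C3-C4 and O5-C6 each rise to a double bond, and C7-C3 drops to a single bond. As drawn, from left to right, this step is a retro-hetero-Diels-Alder loss of carbon dioxide from a 3,6-dihydro-2-pyranone to a diene. The reactant is `COc1ccc([C:3]2=[CH:7][CH2:9][C:6](=O)[O:5][CH2:4]2)cc1`, a six-membered ring of five carbons and one oxygen. Read round the ring, C3 is doubly bonded to C7; C7 is singly bonded to C9; C9 is singly bonded to the carbonyl carbon C6; C6 is singly bonded to the ring oxygen O5; O5 is singly bonded to C4; and C4 is singly bonded to C3. C6 also carries a doubly bonded oxygen outside the ring, and C6, O5 and this oxygen are the ester group of the ring. C9 and C4 are each methylene carbons, and C7 bears one hydrogen. C3 is the one ring carbon with a carbon substituent: it bears a para-methoxyphenyl group, a benzene ring with a methoxy group opposite its bond to C3. No bond of the benzene ring or of the methoxy group changes in this step. C9-C6 joins a methylene carbon to the carbonyl carbon, and C4-O5 joins a methylene carbon to the ester oxygen. C9 stands next to C7, one carbon of the ring double bond, and C4 stands next to C3, the other. With these two bonds broken, the ring is open and two molecules result. One is the diene `[CH2:9]=[CH:7][C:3](=[CH2:4])c1ccc(OC)cc1`, in which C4 and C9 are the methylene ends, C3-C4 and C9-C7 are the double bonds, and C7-C3 is the single bond between them. The para-methoxyphenyl group stays on C3, an inner carbon of the diene, and C7, the other inner carbon, keeps its hydrogen. The second molecule is `O=[C:6]=[O:5]`, carbon dioxide, made of C6, O5 and the carbonyl oxygen, with O5-C6 now a double bond. A bond's progress is the share made of its change in Wiberg bond order from end to end of the path; the energies, electronic, in the gas phase, at B3LYP-D3(BJ)/def2-SVP, count from the minimum at the reactant end of the path. The step has a barrier of 41.5 kcal/mol and a reaction energy of +0.8 kcal/mol. The saddle point has C9-C6 at 1.79 Å (bond order 0.59) and C4-O5 at 2.17 Å (bond order 0.29). 54%: so far, on the mean, the two breaking bonds have come at the saddle point; over 409 steps of the class, computed alike, the median is 53%, and the middle eight tenths run from 50% to 56%: this step lies inside that span. Of these steps the half with a reaction energy of -0.4 kcal/mol or under has its saddle points at a median of 53%, the other half at 54%: within a point of each other: in this class the two halves do not part; this step is of the half with the higher reaction energies. Taken class by class, 87 classes computed alike: the classes' saddle points lie at a median of 27% in the third with the most downhill median reaction energies (-107.9 kcal/mol to -31.5 kcal/mol), 39% in the middle third, 51% in the third at the uphill end (-9.5 kcal/mol to +39.7 kcal/mol); this step's class, at -0.4 kcal/mol, belongs to the last third; for related steps textbooks know this direction, the more downhill the earlier the saddle point, as the Hammond postulate. In 0 of every 100 steps of this step's class the bond that stands in C9-C6's place is further along at the saddle point than the one in C4-O5's, in 100 the other way round; in 0 the two are level or no call can be made; in this step C4-O5 is the further along. Eight of ten or more of the steps of this step's class keep within 3 points of its median; allow for as much on a next step of the class.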